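`[Pd+:6]([c:3]1cc(C(F)(F)F)c2n(c1)cc(C(c1cc(OC)c(c(c1)OC)OC)=O)n2)(<-[OH:1][B-:5](O)([c:2]1ccc(F)cc1)O)<-[P:4](C)(C)C>>[Pd:6]([c:2]1ccc(cc1)F)(<-[OH:1][B:5](O)O)(<-[P:4](C)(C)C)[c:3]1cc(C(F)(F)F)c2n(c1)cc(C(c1cc(OC)c(c(OC)c1)OC)=O)n2`

Begin at the trimethoxyphenyl ring at the far end of the drawing. Its ketone carbon leads to the five-membered ring of a fused pair of rings, each holding the shared nitrogen. The six-membered partner carries a trifluoromethyl group and, at C3, is attached to Pd6. A neural network potential named OrbMol v2 produced both geometries and energies. Pd6 also holds P4 and O1, a hydroxy oxygen attached to B5 that gives both electrons to the metal. The phosphine is trimethylphosphine, bound through P4. B5 carries two further hydroxy groups and C2 of a phenyl ring with fluorine para to C2, and this fluorophenyl group is the one that travels. What happens here is the transmetalation of an aryl boronate to palladium. Pd6 is drawn as a cation and B5 as an anion, while at the end both are neutral, with two aryl groups on Pd6 and three hydroxy groups on B5. Which bonds change? The bond Pd6-C2 is completed, and C2-B5 is lost. Where does C2 sit at the start? The drawing leaves it out, but C2 bridges B5 and Pd6 from the start. Which atoms face each other across Pd6 at the top? At the top C2 stands opposite P4, and O1 opposite C3. How far has the transfer gone at each point? Pd6-C2 runs from 2.31 Å through 2.15 Å at the top to 2.04 Å, and at the outset C2-B5 is 1.66 Å, at the top 2.01 Å. What happens around B5? At the outset the sum of the three oxygen-boron-oxygen angles at B5 is 330°, at the top 343°, at the finish 360°. B5-O1 is 1.47 Å at the top, against 1.56 Å at the outset and 1.40 Å at the finish. The potential approximates ωB97M-V in def2-TZVPD. How does the palladium centre respond? The angle C3-Pd6-C2 runs from 104° at the outset to 91° at the top and to 86° at the finish. At the outset Pd6-P4 is 2.23 Å, at the top 2.28 Å, at the finish 2.35 Å. The zero is the first minimum, in gas-phase electronic energy, except where stated. The step passes over a barrier of 11.9 kcal/mol in electronic energy. The barrier comes from one starting conformer. The end lies 1.2 kcal/mol below the start in electronic energy. 10.6 kcal/mol as the free energy of activation at 298 K (Grimme's treatment of low modes) is the thermal figure for this passage. In free energy at 298 K the end lies at -2.8 kcal/mol against the start. Only this step of the coupling was computed, starting from the bound boronate.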